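`C=C/[CH:8]=[N+:9](/C)[O-:5].FC[C:7]#[CH:3]>>C=C[C@H:8]1[N:9](C)[O:5][C:7](CF)=[CH:3]1`

`C/[N+:9]([O-:5])=[CH:8]/C1CC1.FC[C:7]#[CH:3]>>C[N:9]1[O:5][C:7](CF)=[CH:3][C@@H:8]1C1CC1`

One class holds both reactions shown: taken from left to right as drawn, either one is a 1,3-dipolar cycloaddition of a nitrone to an alkyne.

One group differs between the two: a vinyl group in the vinyl member, a cyclopropyl group in the cyclopropyl member. Each left-hand side holds two separate molecules. One is the nitrone, with C8 double-bonded to N9 and O5 bound to N9, formal plus on N9 and formal minus on O5. The other is the alkyne, with a triple bond between C7 and C3, a fluoromethyl group on C7 and a hydrogen on C3. Each right-hand side holds one molecule with no formal charges, built around a five-membered ring running C8, N9, O5, C7, C3. New on the right in both reactions: C8-C3 and O5-C7. As drawn, no link between two atoms is gone outright. C8-N9 drops to a single bond, and C3-C7 is triple on the left and double on the right. The changed group sits directly on C8, an atom whose bonds change, on both sides: on the nitrone carbon at left, on a ring carbon at right. The vinyl group has its own carbon-carbon double bond; the cyclopropyl group is a three-membered carbon ring joined to C8 through one of its carbons.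

Structures are not part of the comparison: reactants and products are those of B3LYP-D3(BJ)/def2-SVP, and so are the harmonic frequencies; lower means further towards the negative; at 1.0 kcal/mol or less apart, two reaction energies are too close to call; a reaction energy is, for both members, the difference between the separate, relaxed molecules of the two sides, left-hand side subtracted from right-hand side; what is compared throughout is the reaction energy at B3LYP-D3(BJ)/def2-SVP in the gas phase; in the zero-point-corrected energy each molecule's electronic energy is raised by the zero-point energy of its harmonic vibrations.

Taken in electronic energy, the reaction energy is -44.9 kcal/mol in the vinyl member's case and -51.7 kcal/mol in the cyclopropyl member's, so that the cyclopropyl member lies 6.8 kcal/mol lower.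

In the zero-point-corrected energy the vinyl member shows a reaction energy of -41.3 kcal/mol, the cyclopropyl member one of -47.6 kcal/mol: the cyclopropyl member is lower in reaction energy by 6.3 kcal/mol.

The cyclopropyl member's reaction energy less the vinyl member's equals the energy of an exchange on paper, in which the cyclopropyl member's reaction runs forwards and the vinyl member's backwards.

On going from electronic energy to the zero-point-corrected energy the reaction energy of the vinyl member shifts by +3.6 kcal/mol, the one of the cyclopropyl member by +4.1 kcal/mol; that takes the difference from -6.8 kcal/mol to -6.3 kcal/mol: a change of 0.5 kcal/mol.

For this class the count runs over 301 pairs, which draw on 307 reactions: 0.2 kcal/mol is the median size of a difference's change, 4.0 kcal/mol that of a reaction energy's shift; in eight pairs out of ten the change is 0.4 kcal/mol or less; of 193 pairs with a lower member in electronic energy, that member is still the lower in the zero-point-corrected energy in 187, the other one in none, and the call is too close in 6; that count includes this pair.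

Looking ahead to the next pair of this class, estimate the difference in the zero-point-corrected energy by the one in electronic energy; eight times out of ten the two lie within 0.4 kcal/mol; in 187 of the 193 ranked pairs the lower member stays the same; the 0.2 kcal/mol of a difference compares with 4.0 kcal/mol for a reaction energy on its own: at least double; the 0.4 kcal/mol reflects how the differences scatter, not how accurate the harmonic treatment is.

For this pair the rule is off by 0.5 kcal/mol, a miss outside the 0.4 kcal/mol that covers eight pairs in ten; and the cyclopropyl member keeps the lower reaction energy from electronic energy to the zero-point-corrected energy.

How often such an estimate holds was counted on some computed cases of the class; for further cases it may hold less often.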